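Start with the drawing, `CO[C:5](=[CH2:1])[N-:2][N+:6]#[C:8]c1ccco1>>CO[C:5]1=[N:2][N:6]=[C:8](c2ccco2)[CH2:1]1`: a methoxy group sits on C5, and C5 is joined to N2 and to the methylene end C1, which carries its two hydrogens and nothing else. At the other end of the chain, a furan ring sits on C8, and C8 is joined to N6. N2 bears the formal negative charge, N6 the formal positive one.

The step drawn here, read from left to right, is a 1,5-electrocyclisation of an N-vinyl nitrile imine.

What has to change? The one bond that forms is C8-C1. The product as drawn holds a five-membered ring. C5-C1 drops to a single bond, N2-C5 rises to a double bond, and C8-N6 goes from triple to double.

Three things are open. Does an intermediate lie between the two ends? How close are the two carbons at the top of the climb? And does either of them take on or give up charge on the way there?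

The path runs in one stage, through a saddle point with a single imaginary frequency of 341i cm-1. That saddle point has a C8-C1 distance of 2.47 Å at the transition state, to be set beside a C8-C1 distance of 1.51 Å at the product end of the path.

Distance is one measure; bond order is another. The bond orders are of Wiberg's kind, in the IAO basis and the charges are IAO charges, at B3LYP-D3(BJ)/def2-SVP. How far has the new bond come? The saddle point has a C8-C1 bond order of 0.28 at the transition state, and C8-C1 stands at 22% of its change in bond order. What of its neighbours? The calculation finds an N2-C5 bond order of 1.24, a C5-C1 bond order of 1.49 and a C8-N6 bond order of 1.92. The link between the nitrogens shows an N2-N6 bond order of 1.38. Where does that place the saddle point on the path? This is an early transition state.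

Now the charges on the two atoms that meet. The methylene end runs from C1 with a charge of -0.43 e at the reactant end of the path to C1 with a charge of -0.41 e at the transition state. Across the gap, the path runs from C8 with a charge of -0.01 e at the reactant end of the path to C8 with a charge of 0.02 e at the transition state.

Only now comes the energy. The level is ωB97M-V/def2-TZVP//B3LYP-D3(BJ)/def2-SVP in the gas phase, the energies are given in electronic energy and a barrier is counted from the minimum at the reactant end of the path, unless something else is named. How high is the climb, and how much hangs on the functional and basis set? Across the methods tried, the barrier in electronic energy above the minimum at the reactant end of the path in the gas phase, always with the saddle point and the minima on both sides as optimised at B3LYP-D3(BJ)/def2-SVP, comes to 12.0 kcal/mol at B3LYP-D3(BJ)/def2-SVP, 10.7 kcal/mol at B3LYP/6-31G(d), 10.9 kcal/mol at B3LYP-D3(BJ)/def2-TZVP, 11.8 kcal/mol at M06-2X/6-31G(d) and 9.4 kcal/mol at ωB97M-V/def2-TZVP. Does a continuum medium change the answer? Going from the gas phase to the SMD (solvation model based on density) continuum model of acetonitrile at B3LYP-D3(BJ)/def2-SVP, in electronic energy, moves the barrier, counted from the reactant at its lowest located minimum, by 0.6 kcal/mol: the two values count as about the same.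

Where does the step end? The path closes with a reaction energy of -57.7 kcal/mol in electronic energy between the minima at the two ends of the path at ωB97M-V/def2-TZVP//B3LYP-D3(BJ)/def2-SVP in the gas phase.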